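`C[CH:4]=[N+:2]=[N-:6].CCO[C:3]#[CH:7]>>CCO[C:3]1=[CH:7][C@@H:4](C)[N:2]=[N:6]1`

`C[CH:4]=[N+:2]=[N-:6].COC[C:3]#[CH:7]>>COC[C:3]1=[CH:7][C@H:4](C)[N:2]=[N:6]1`

Taken from left to right as drawn, each of the two reactions is a 1,3-dipolar cycloaddition of a diazo compound to an alkyne.

One group differs between these two drawings: the ethoxy member carries an ethoxy group on C3 of the alkyne, and the methoxymethyl member carries a methoxymethyl group there. The left-hand side of each reaction holds two molecules: diazoethane, with C4 bonded to N2 and N2 to N6, and a terminal alkyne, with C3 triply bonded to C7 and a hydrogen on C7. The right-hand side holds one molecule, a five-membered ring of C3, C7, C4, N2 and N6. The new bonds in both reactions are C4-C7 and N6-C3. C4-N2 drops to a single bond, the triple bond C7-C3 is now a double bond, and the formal charges on N2 and N6 are gone. The group sits on C3 on each side, an atom whose bonds change. In the ethoxy member, oxygen is attached directly to C3; in the methoxymethyl member, a methylene carbon stands between C3 and the oxygen.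

The level B3LYP-D3(BJ)/def2-SVP and electronic energy are common to the four reaction energies; the structures of reactants and products were optimised once, in the gas phase, and both media use them; lower means more negative or less positive, and a lower member is named only where the two differ by more than 1.0 kcal/mol; right-hand side less left-hand side, taken between the separate, relaxed molecules of the two sides: that is either member's reaction energy.

In the gas phase, -65.3 kcal/mol is computed as the reaction energy of the ethoxy member, -57.9 kcal/mol as that of the methoxymethyl member, so that the ethoxy member lies 7.4 kcal/mol lower.

Taken in a conductor-like polarizable continuum model of acetonitrile, the reaction energy is -64.5 kcal/mol in the ethoxy member's case and -58.3 kcal/mol in the methoxymethyl member's: the ethoxy member is lower in reaction energy by 6.2 kcal/mol.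

The methoxymethyl member's reaction energy less the ethoxy member's equals the energy of an exchange on paper, in which the methoxymethyl member's reaction runs forwards and the ethoxy member's backwards.

The shifts from the gas phase to the conductor-like model of acetonitrile are +0.8 kcal/mol (the ethoxy member) and -0.4 kcal/mol (the methoxymethyl member); the difference was +7.4 kcal/mol and becomes +6.2 kcal/mol: a change of 1.2 kcal/mol.

Within the class (566 counted pairs from 491 reactions), one reaction energy shifts by 1.1 kcal/mol and a pair's difference by 0.6 kcal/mol (median sizes); in eight pairs out of ten the difference changes by 1.5 kcal/mol at most; 448 pairs can be ranked in the gas phase, and in the conductor-like model of acetonitrile the ranking is unchanged in 386, reversed in 2 and lost, as too close, in 60; the pairs counted for the class include this pair.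

For one more pair from the class, the difference in the gas phase serves as the estimate in the conductor-like model of acetonitrile, to within 1.5 kcal/mol eight times out of ten; the ranking is kept in 386 of 448 ranked pairs; for a single reaction energy the median shift is 1.1 kcal/mol: above a difference's 0.6 kcal/mol, yet under twice that; the 1.5 kcal/mol reflects how the differences scatter, not how accurate the continuum model is.

Held against that rule, this pair's difference changes by 1.2 kcal/mol, within the rule's 1.5 kcal/mol; and the ethoxy member keeps the lower reaction energy from the gas phase to the conductor-like model of acetonitrile.

How often such an estimate holds was counted on some computed cases of the class; for further cases it may hold less often.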